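The reaction as drawn, `COC[C:9](=[O:6])/[CH:2]=[C:4](/C)[O:1][SiH:8](C)C>>COC/[C:9]([O:6][SiH:8](C)C)=[CH:2]/[C:4](C)=[O:1]`, has a methyl group on C4, a methoxymethyl group on C9, and one hydrogen and two methyl groups on the silicon atom Si8. The step drawn here, read from left to right, is a 1,5-shift of a silyl group between the two oxygens of a silyl enol ether of a 1,3-dicarbonyl compound. The reactant can be read along the chain of five atoms O1, C4, C2, C9 and O6. O1 is held by single bonds between C4 and Si8, and it is the oxygen of the silyl enol ether. C4 carries O1 and its methyl group and is joined to C2 by a double bond. C2 bears one hydrogen, the sole hydrogen on any carbon of this chain. C9 is a ketone carbon: it holds O6 by a double bond and is bonded to C2 and to the methylene end of the methoxymethyl group. O6 is bonded to C9 alone. Neither molecule contains a ring, and no atom carries a formal charge. The methyl group on C4 and the whole methoxymethyl group stand outside the chain and keep their bonds on both sides of the arrow, as do the hydrogen and the two methyl groups on Si8.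

Six bonds change. O1-Si8 breaks and O6-Si8 forms, and these two are the bonds lost or made. The other four stay between the same atoms and change their order: C9-C2 rises to a double bond, C4-O1 rises to a double bond, O6-C9 drops to a single bond, and C2-C4 drops to a single bond. What is new in the product `COC/[C:9](=[CH:2]/[C:4](C)=[O:1])[O:6][SiH:8](C)C` is a silyl enol ether centred on C9, which now bears the methoxymethyl group and the silylated oxygen O6, and a ketone at C4, which now bears the methyl group. Counted from the reactant at its lowest located minimum; in this class one molecule passes through the saddle point; all at B3LYP-D3(BJ)/def2-SVP, geometries and harmonic frequencies too, as an ideal gas at 298.15 K and 1 atm. The Gibbs free energy of activation is the electronic barrier plus the changes in zero-point energy and thermal enthalpy, plus the entropy term, which is minus the temperature times the change in entropy. A correction of +1.9 kcal/mol leads from 7.2 kcal/mol in electronic energy to 9.1 kcal/mol in free energy. The entropy term alone comes to +2.7 kcal/mol: a single molecule keeps its translation and nearly all its rotation on the way to the saddle point. 106 reactions counted for the class: a median correction of +1.2 kcal/mol, four in five between +0.4 kcal/mol and +2.2 kcal/mol; here it lies inside that range. Adding 1.2 kcal/mol to the electronic barrier of each of these reactions gave the one in free energy to within 1.0 kcal/mol in at least four cases in five: the margin to keep. Here: 7.2 kcal/mol plus 1.2 kcal/mol makes 8.4 kcal/mol, against 9.1 kcal/mol computed: 0.7 kcal/mol apart, inside the margin.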